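A: Both reactants, `C[C:8]1=[CH:4][O:2][C@H:6]1Br` and `C[C:8]1=[CH:4][O:2][C@@H:6]1OC(C)(C)C`, are four-membered rings holding one oxygen. In each, a methyl group sits on C8, and C8 is double-bonded to C4. C6 carries the group that varies: bromo in one member, tert-butoxy in the other.

B: Where does that group stand relative to the reacting atoms?

A: On one of them. O2-C6 breaks, and C6 is the carbon that carries the group. O2-C4 rises to a double bond, C8-C6 rises to a double bond, and C4-C8 drops to a single bond.

B: What would one expect from the structures alone?

A: The forecaster reasoned that the electron pair of the breaking bond would drift toward O2. It expected C6 to become partly cationic at the transition state. It thought the oxygen lone pairs of the tert-butoxy group would stabilise that carbon strongly. It judged that bromine would help less, with diffuse lone pairs and an inductive pull against positive charge. It also expected two oxygens on C6 to stabilise the tert-butoxy reactant somewhat. The forecaster judged that this effect would be the smaller one. It expected the tert-butoxy member to have the lower barrier, and it guessed a size for the gap. Energies are given in electronic energy at ωB97M-V/def2-TZVP//B3LYP-D3(BJ)/def2-SVP in the gas phase, unless something else is named, and a barrier is counted from the reactant at its lowest located minimum. On the order of the two members, the blind forecast that the tert-butoxy member would have the lower barrier holds: the barrier in electronic energy above the reactant at its lowest located minimum at ωB97M-V/def2-TZVP//B3LYP-D3(BJ)/def2-SVP in the gas phase for the tert-butoxy member, 14.2 kcal/mol, is lower than that for the bromo member, 25.2 kcal/mol. The blind forecast of 5.0 kcal/mol for the gap by which the tert-butoxy member would lie below the other, both barriers taken in electronic energy above the reactant at its lowest located minimum at ωB97M-V/def2-TZVP//B3LYP-D3(BJ)/def2-SVP in the gas phase, came out 6.0 kcal/mol too small.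

B: Side by side, what separates the two barriers?

A: In the calculation, the barrier in electronic energy above the reactant at its lowest located minimum at ωB97M-V/def2-TZVP//B3LYP-D3(BJ)/def2-SVP in the gas phase of the bromo member lies 11.0 kcal/mol above that of the tert-butoxy member.

B: Now the transition states. Which bond comes next?

A: O2-C6, the bond at the carbon that carries the group. The bond orders are of Wiberg's kind, in the IAO basis, at B3LYP-D3(BJ)/def2-SVP. For the two members, O2-C6 has made 47% of its change in bond order at the transition state of the bromo member, and O2-C6 has made 52% of its change in bond order at the transition state of the tert-butoxy member.

B: And where does each sit on the path?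

A: The transition state is central in both members.

B: Where does the step end?

A: Each ring has opened in the products, `C/C(C=O)=C\Br` and `C/C(C=O)=C\OC(C)(C)C`. Between the two sides of each step, the reaction energy in electronic energy between the separate, relaxed molecules of the two sides at ωB97M-V/def2-TZVP//B3LYP-D3(BJ)/def2-SVP in the gas phase for the bromo member, -25.9 kcal/mol, is higher than that for the tert-butoxy member, -27.3 kcal/mol.

B: And the barriers at the level of the geometries?

A: The barrier in electronic energy above the reactant at its lowest located minimum at B3LYP-D3(BJ)/def2-SVP in the gas phase for the bromo member, 20.9 kcal/mol, is higher than that for the tert-butoxy member, 11.3 kcal/mol.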